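Two bonds have to break in `O=[C:3]1[CH2:7][C@H:6](c2ccc(Br)cc2)[CH2:4]1>>O=[C:3]=[CH2:7].Brc1ccc([CH:6]=[CH2:4])cc1`: C7-C6 and C4-C3. As drawn, from left to right, this step is a [2+2] cycloreversion of a cyclobutanone to a ketene and an alkene.

The reactant, `O=[C:3]1[CH2:7][CH:6](c2ccc(Br)cc2)[CH2:4]1`, is a cyclobutanone, a ring of four carbons joined in the order C3, C7, C6, C4 and back to C3. C3 is the carbonyl carbon: it carries a double bond to oxygen and no hydrogen. On either side of it stand C7 and C4, two methylene carbons that bear hydrogens alone. C6 lies across the ring from C3 and bears one hydrogen and a phenyl ring, and that phenyl ring has a bromine para to its link with C6. This aryl group is the one substituent on the ring apart from the carbonyl oxygen.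

The two bonds that break are opposite edges of the four-membered ring, and they share no atom. C3 stays joined to C7, and C6 stays joined to C4. No bond forms between atoms that are apart in the reactant. One neutral molecule gives two neutral molecules, and the drawing holds no reagent, no catalyst and no formal charge.

C7-C3 rises to a double bond, and C6-C4 rises to a double bond. The ketene `O=[C:3]=[CH2:7]` has C3 doubly bonded to both oxygen and C7, which keeps its two hydrogens. The alkene `Brc1ccc([CH:6]=[CH2:4])cc1` has C6 still bearing its hydrogen and the bromophenyl group, and C4 is now its terminal methylene.

Geometries from B3LYP-D3(BJ)/def2-SVP; on them electronic energies in the gas phase, barriers from the reactant at its lowest located minimum. From B3LYP-D3(BJ)/def2-SVP to B3LYP-D3(BJ)/def2-TZVP this step's barrier goes from 39.6 kcal/mol to 36.2 kcal/mol: by -3.4 kcal/mol. Its class, 41 steps computed alike, has a median of -3.5 kcal/mol for that change, with eight of ten from -4.3 kcal/mol to -2.9 kcal/mol: this step lies inside that span. Add the class's median to a barrier at B3LYP-D3(BJ)/def2-SVP: in eight of ten or more of these steps the sum lay within 0.8 kcal/mol of the barrier at B3LYP-D3(BJ)/def2-TZVP; on a next step of the class allow for as much. On this step itself 39.6 kcal/mol with the median added gives 36.1 kcal/mol, 0.1 kcal/mol from the 36.2 kcal/mol at B3LYP-D3(BJ)/def2-TZVP: within that allowance. This step's barrier is better taken from ωB97M-V/def2-TZVP, which on the same geometries gives 48.7 kcal/mol.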